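How far along its path does the saddle point of this step lie, and where does that place the step among others of its class? At the reactant end of the path, before any bond has started to change, there are two separate molecules: `Cc1nncnn1` and `O=C/C=C/C(F)(F)F`. With labels on the reacting atoms, the step as drawn is `C[c:7]1[n:4][n:9][cH:1][n:3][n:10]1.O=C/[CH:6]=[CH:8]/C(F)(F)F>>C[C@:7]12[N:4]=[N:9][C@H:1]([N:3]=[N:10]1)[C@H:8](C(F)(F)F)[C@H:6]2C=O`. The step drawn here, read from left to right, is a Diels-Alder reaction of an azine with an alkene.

The azine is a tetrazine, a six-membered ring of four nitrogen atoms and two carbon atoms, with the ring sequence C7, N4, N9, C1, N3, N10. Its two carbons stand opposite each other, with two nitrogen atoms between them on either side. C7 bears a methyl group and C1 bears a hydrogen. N4 and N10 are the ring neighbours of C7; N9 and N3 are the ring neighbours of C1. The alkene carries one hydrogen on each of its two carbons. C6 also bears a formyl group and C8 a trifluoromethyl group, and these two groups are drawn trans across the double bond C6-C8. The carbonyl carbon of the formyl group stands next to C6, and the carbon of the trifluoromethyl group stands next to C8. Both pairs of reacting atoms are therefore unlike in what they carry: methyl against hydrogen on the azine, formyl against trifluoromethyl on the alkene.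

Two bonds form, C7-C6 and C1-C8. The methyl-bearing carbon of the azine thus joins the formyl-bearing carbon of the alkene, and the hydrogen-bearing carbon joins the trifluoromethyl-bearing carbon. No drawn bond breaks in this step; every other change is a change of bond order. C6-C8 drops to a single bond. In the azine, C7-N4, C7-N10, N9-C1 and N3-C1 each drop to a single bond, while N4-N9 and N3-N10 each rise to a double bond. The product is bicyclic, with C7 and C1 as bridgeheads linked by three bridges of two atoms each: N4 and N9, N10 and N3, C6 and C8. C7 keeps its methyl group and C1 its hydrogen, and the formyl and trifluoromethyl groups stay on C6 and C8.

Counted from the complex of the two partners, the energies are electronic, at B3LYP-D3(BJ)/def2-SVP in the gas phase; how far a bond has come is measured by the share made of its change in Wiberg bond order from end to end of the path. 19.5 kcal/mol is the barrier, -9.9 kcal/mol the reaction energy. The saddle point has C7-C6 at 2.24 Å (bond order 0.31) and C1-C8 at 2.04 Å (bond order 0.43). On the mean the two forming bonds have come 40% of their way at the saddle point; the 210 steps of its class computed alike show a median of 42%, eight of ten between 39% and 44%: this step lies at the lower edge of that span, within a point of its end. These steps split at their median reaction energy, -7.0 kcal/mol: the more downhill half has its saddle points at a median of 41%, the other half at 43%: in this class the bonds have come less far at the saddle points of the more downhill steps; this step is of the more downhill half. Three classes, computed alike and ordered by their median reaction energies, each with that median and, behind it, the median of how far the bonds have come at its saddle points: a Curtius rearrangement, 165 steps: -47.7 kcal/mol, 35%; a transfer of two hydrogens from formic acid to an imine, drawn as one step, 37 steps: -17.3 kcal/mol, 50%; this step's class, 210 steps: -7.0 kcal/mol, 42%. In this step's class the bonds have come within 3 points of the class's median in eight of ten or more of the steps: so much to allow for on a next step of the class; less far the more downhill that next step is. For steps of this kind the more reliable ωB97M-V/def2-TZVP puts the reaction energy about 6 kcal/mol lower than B3LYP-D3(BJ)/def2-SVP does, which would make it about -16 kcal/mol for this step. At ωB97M-V/def2-TZVP the median reaction energy for this step's class would be about -13 kcal/mol in place of -7.0 kcal/mol. At ωB97M-V/def2-TZVP the median reaction energy for the Curtius rearrangement would be about -56 kcal/mol in place of -47.7 kcal/mol.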